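On the board we have an open chain: a terminal alkene, a methylene link, and a carbon that carries a methyl group and a nitrogen with two hydroxyl groups. The product as drawn is a five-membered ring whose nitrogen keeps one hydroxyl group and bears an oxide oxygen. Here is the labelled reaction: `CC(C[CH:2]=[CH2:9])[N:1](O)[OH:7]>>CC1C[CH2:2][CH2:9][N+:1]1(O)[O-:7]`. N1-C9 forms, C2-H7 forms and O7-H7 breaks.

Bond by bond, the Wiberg order (IAO basis, at B3LYP-D3(BJ)/def2-SVP) at the reactant end of the path, then at the transition state, then at the product end: N1-C9 0.01, 0.33, 0.90; C2-H7 0.00, 0.43, 0.95; O7-H7 0.85, 0.43, 0.00; C2-C9 1.97, 1.42, 1.01.

The synchronicity at the transition state is 0.91: it is counted only over the bonds that form or break (N1-C9, C2-H7 and O7-H7), not over those that only change their order, and 1 would mean that all of them have gone through the same share of their change in bond order.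

We stay with H7, the hydroxyl hydrogen that ends on the inner alkene carbon. The transition state has a single imaginary frequency of 1556i cm-1; of the stretching of the three forming and breaking bonds in that mode C2-H7 and O7-H7 make up the largest shares, 50% and 50%.

Again reactant end, transition state, product end of the path: the named atoms' IAO charges, at B3LYP-D3(BJ)/def2-SVP, in e: N1 0.07, 0.23, 0.42; C9 -0.30, -0.18, -0.15; C2 -0.12, -0.28, -0.25; H7 0.37, 0.25, 0.14; O7 -0.47, -0.48, -0.61.

C2 is the inner carbon of the alkene, with the methylene link of the chain on one side and the terminal carbon C9 on the other, and in the product it is a ring methylene carrying the former H7. In the calculation, on the way to the transition state C2 has become more negative by 0.16 e: the largest such shift among the named atoms.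

N1 is the nitrogen with the two hydroxyl groups, attached to the methyl-bearing carbon; in the product as drawn it is a ring atom with a formal positive charge, next to the oxide oxygen O7. For this atom, on the way to the transition state N1 has become more positive by 0.16 e: the largest such shift among the named atoms.

At C2 two of the changing bonds meet, the one to H7 and the one to C9. Added up over the changing bonds that end at one atom, the Wiberg orders at the reactant end of the path, at the transition state and at the product end come to: C2 (C2-H7 and C2-C9): 1.97, 1.85, 1.96, lowest at the transition state.

For the ring closure at N1 with the transfer of H7, the computed path shows a barrier in electronic energy above the minimum at the reactant end of the path at ωB97M-V/def2-TZVP//B3LYP-D3(BJ)/def2-SVP in the gas phase that comes to 50.6 kcal/mol.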